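I start with what sits on the atoms that have to react. In `CC[CH:5]=[N+:8]=[N-:6]` the carbon C5 carries an ethyl group and one hydrogen, and it is bonded to the central nitrogen N8, which is bonded in turn to the end nitrogen N6. In `CCO[C:3]#[CH:1]` the triple bond runs between C3 and C1. C3 carries the ethoxy group through its oxygen, and C1 carries one hydrogen. So one molecule offers two ends, C5 and N6, and the other offers two ends, C3 and C1, and those last two differ in what they hold.

That leaves two ways to line the molecules up. One way is `CC[CH:5]=[N+:8]=[N-:6].CCO[C:3]#[CH:1]>>CCO[C:3]1=[CH:1][N:6]=[N:8][C@H:5]1CC`. Here C5-C3 forms and N6-C1 forms, and the carbon with the ethoxy group ends up bonded to the ring carbon with the ethyl group. The other way is `CC[CH:5]=[N+:8]=[N-:6].CCO[C:3]#[CH:1]>>CCO[C:3]1=[CH:1][C@H:5](CC)[N:8]=[N:6]1`. Here C5-C1 forms and N6-C3 forms, and the carbon with the ethoxy group ends up bonded to nitrogen. Each way closes a ring of five atoms, and in each product C5-N8 drops to a single bond and C3-C1 drops to a double bond. The two products have the same atoms and differ in where the ethoxy group stands in the ring.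

A chemist planning this wants a few things settled. How far apart are the reacting atoms at each saddle point? How high is each barrier, and how large is the gap? What do the two saddle points share, and where do they differ?

Geometry comes first. On the way to `CCO[C:3]1=[CH:1][N:6]=[N:8][C@H:5]1CC`, the optimised structure has C5-C3 at 2.20 Å and N6-C1 at 2.47 Å at the transition state of the substituted carbon at carbon path. On the way to `CCO[C:3]1=[CH:1][C@H:5](CC)[N:8]=[N:6]1`, the calculation has C5-C1 at 2.24 Å and N6-C3 at 2.51 Å at the transition state of the substituted carbon at nitrogen path.

Now for the energies: unless the sentence names something else, read every energy as electronic energy at ωB97M-V/def2-TZVP on geometries from B3LYP-D3(BJ)/def2-SVP in the gas phase and every barrier as measured from the separated molecules. Setting the two saddle points side by side, from the substituted carbon at nitrogen path to the substituted carbon at carbon path the barrier in electronic energy above the separated molecules at ωB97M-V/def2-TZVP//B3LYP-D3(BJ)/def2-SVP in the gas phase goes down by 2.9 kcal/mol, from 15.2 kcal/mol to 12.3 kcal/mol. In the verdict of the calculation, the substituted carbon at carbon path is favoured over the substituted carbon at nitrogen path, of the paths computed.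

Where do these two structures stand between the separate molecules and the finished ring? In the calculation, the transition state is early in both paths. To compare the forming bonds, note that the bond orders are of Wiberg's kind, in the IAO basis, at B3LYP-D3(BJ)/def2-SVP. The two paths are about the same in the mean share of their change in bond order that the two forming bonds have made and the synchronicity, all at the transition state.

The products are the other thing that differs, so I look at each ring in turn. The ring `CCOC1=CN=N[C@H]1CC` comes with a reaction energy of -68.9 kcal/mol in electronic energy between the separate, relaxed molecules of the two sides at ωB97M-V/def2-TZVP//B3LYP-D3(BJ)/def2-SVP in the gas phase on the substituted carbon at carbon path. The ring `CCOC1=C[C@H](CC)N=N1` comes with a reaction energy of -67.9 kcal/mol in electronic energy between the separate, relaxed molecules of the two sides at ωB97M-V/def2-TZVP//B3LYP-D3(BJ)/def2-SVP in the gas phase on the substituted carbon at nitrogen path.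

One question is left: what does the method that supplied the geometries say about these two barriers? There, the barrier in electronic energy above the separated molecules at B3LYP-D3(BJ)/def2-SVP in the gas phase on the substituted carbon at carbon path, 9.3 kcal/mol, is lower than that on the substituted carbon at nitrogen path, 11.2 kcal/mol.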